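`CC[N:4]=[N+:6]=[N-:1].C[C:7](C=O)=[CH2:3]`

How high is the barrier when this azide meets this alkene, and how far does the number depend on the level of calculation?

Let us begin with the ring of five reacting atoms at the saddle point, N4, N6, N1, C7 and C3, in the step `CC[N:4]=[N+:6]=[N-:1].C[C:7](C=O)=[CH2:3]>>CC[N:4]1[N:6]=[N:1][C@@:7](C)(C=O)[CH2:3]1`.

The step drawn here, read from left to right, is a 1,3-dipolar cycloaddition of an azide to an alkene.

Now read the structures. In the azide, N4 carries the ethyl group and N1 is the terminal nitrogen. In the alkene, C3 is the methylene end, and C7 carries a methyl group and the carbonyl group. Two bonds form, N4-C3 and N1-C7. C3-C7 drops to a single bond, and so does N4-N6. The carbonyl group takes no part in the bond changes. At the saddle point it is s-cis: its oxygen lies on the same side of its bond to C7 as the double bond C3-C7.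

The saddle point and the minima on both sides were optimised at B3LYP-D3(BJ)/def2-SVP. Every other level here is a single point on those structures. That leaves two open questions. What barrier does each level give, and how far apart do the levels stand?

The setting, unless another is named: electronic energy, B3LYP-D3(BJ)/def2-SVP, the gas phase, with a barrier measured from the separated molecules.

The geometry's own level gives a 10.7 kcal/mol barrier at B3LYP-D3(BJ)/def2-SVP in the gas phase, in electronic energy, above the separated molecules. A single point on the same structures gives a 15.8 kcal/mol barrier at B3LYP-D3(BJ)/def2-TZVP//B3LYP-D3(BJ)/def2-SVP in the gas phase, in electronic energy, above the separated molecules. The remaining single point gives a 19.0 kcal/mol barrier at M06-2X/def2-TZVP//B3LYP-D3(BJ)/def2-SVP in the gas phase, in electronic energy, above the separated molecules.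

Now look at the far end of the path, where the two molecules have become the product. The geometry's own level gives a reaction energy of -24.4 kcal/mol at B3LYP-D3(BJ)/def2-SVP in the gas phase, in electronic energy, between the separate, relaxed molecules of the two sides. The first single point gives a reaction energy of -17.3 kcal/mol at B3LYP-D3(BJ)/def2-TZVP//B3LYP-D3(BJ)/def2-SVP in the gas phase, in electronic energy, between the separate, relaxed molecules of the two sides. The second gives a reaction energy of -23.7 kcal/mol at M06-2X/def2-TZVP//B3LYP-D3(BJ)/def2-SVP in the gas phase, in electronic energy, between the separate, relaxed molecules of the two sides.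

Back to the saddle point, then, and to your second question, with the levels taken in the same order. For the first comparison, in electronic energy in the gas phase, the change from B3LYP-D3(BJ)/def2-SVP to B3LYP-D3(BJ)/def2-TZVP//B3LYP-D3(BJ)/def2-SVP raises the barrier, counted from the separated molecules, by 5.1 kcal/mol. For the second, in electronic energy in the gas phase, the change from B3LYP-D3(BJ)/def2-SVP to M06-2X/def2-TZVP//B3LYP-D3(BJ)/def2-SVP raises the barrier, counted from the separated molecules, by 8.3 kcal/mol.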